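`CC1(C)C[C@H:5]2[C:7](=O)[O:9][C@@H:1]1[CH:3]=[CH:6]2>>O=[C:7]=[O:9].CC1(C)C[CH:5]=[CH:6][CH:3]=[CH:1]1`

`C[C@]1(Br)C[C@@H:5]2[C:7](=O)[O:9][C@H:1]1[CH:3]=[CH:6]2>>O=[C:7]=[O:9].C[C@]1(Br)C[CH:5]=[CH:6][CH:3]=[CH:1]1`

One class holds both reactions shown: taken from left to right as drawn, either one is a retro-Diels-Alder loss of carbon dioxide from the bicyclic adduct of a 2-pyrone and an alkene.

A single group separates the two structures: where the methyl member has two methyl groups on the one quaternary ring carbon, the bromo member has one methyl group and one bromine atom. The left-hand side of each reaction is one molecule, a bicyclic lactone with the bridgehead atoms C1 and C5. Three bridges join these atoms: the ester unit of C7 and O9, the alkene unit of C3 and C6, and a saturated two-carbon unit made up of the quaternary carbon and a methylene group. The right-hand side of each reaction is two molecules: carbon dioxide and a six-membered carbocycle with two carbon-carbon double bonds. Carbon dioxide holds C7 and O9, and the ring holds C1, C3, C6 and C5. In both members, C5-C7 breaks and C1-O9 breaks. C5-C6, C3-C1 and O9-C7 each rise to a double bond, and C6-C3 drops to a single bond. On both sides the changed group stands on the carbon next to C1, and the methylene group links that carbon to C5.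

One definition serves both members: right-hand side less left-hand side, taken between the separate, relaxed molecules of the two sides; lower means more negative or less positive, and a lower member is named only where the two differ by more than 1.0 kcal/mol; reactants and products keep the structures optimised at B3LYP-D3(BJ)/def2-SVP, where their harmonic frequencies are computed as well; what is compared throughout is the reaction energy at B3LYP-D3(BJ)/def2-SVP in the gas phase; in the zero-point-corrected energy each molecule's electronic energy is raised by the zero-point energy of its harmonic vibrations.

For the reaction energy in electronic energy the calculation returns -3.0 kcal/mol for the methyl member and -7.1 kcal/mol for the bromo member: a difference of 4.1 kcal/mol, and the bromo member lies lower.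

In the zero-point-corrected energy the methyl member shows a reaction energy of -6.8 kcal/mol, the bromo member one of -10.8 kcal/mol; the difference comes to 4.0 kcal/mol, and the lower value belongs to the bromo member.

Subtracting the methyl member's reaction energy from the bromo member's gives the energy of a formal exchange: the bromo member's reaction forwards, the methyl member's backwards.

The step from electronic energy to the zero-point-corrected energy changes the reaction energy of the methyl member by -3.8 kcal/mol and that of the bromo member by -3.7 kcal/mol; the difference was -4.1 kcal/mol and becomes -4.0 kcal/mol: a change of 0.1 kcal/mol.

For 107 counted pairs from 109 reactions of the class, this change of the kind of energy shifts a reaction energy by 3.7 kcal/mol and the difference within a pair by 0.1 kcal/mol, median sizes; in eight pairs out of ten the difference changes by at most 0.2 kcal/mol; a lower member is named in electronic energy in 50 pairs; in the zero-point-corrected energy that member stays lower in 48, gives way in none, and the call is too close in 2; this pair was itself counted for the class.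

For one more pair from the class, the difference in electronic energy is kept as the estimate in the zero-point-corrected energy, with 0.2 kcal/mol either way covering eight cases out of ten; the lower member stays the lower in 48 of 50 pairs that can be ranked; one reaction energy alone shifts by 3.7 kcal/mol in the median, at least double the 0.1 kcal/mol of a difference; the counts compare one setting with the other and give no verdict on the harmonic treatment.

This pair's own difference changes by 0.1 kcal/mol between the two settings, within the rule's 0.2 kcal/mol; the bromo member stays the lower member, in electronic energy and in the zero-point-corrected energy.

How often such an estimate holds was counted on some computed cases of the class; for further cases it may hold less often.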